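Start with the groups on the reacting atoms, as drawn in `C1CC1/[CH:7]=[CH:2]/[CH:8]=[CH2:5].O=C[C:3](Br)=[CH2:9]>>O=C[C@:3]1(Br)[C@@H:7](C2CC2)[CH:2]=[CH:8][CH2:5][CH2:9]1`. As drawn, from left to right, this step is a Diels-Alder reaction.

What sits along the diene, `[CH2:5]=[CH:8]/[CH:2]=[CH:7]/C1CC1`? Its chain of four carbons runs C7, C2, C8, C5, with one double bond between C7 and C2 and another between C8 and C5. C5 is a methylene end with two hydrogens. C7, at the other end, bears one hydrogen and a cyclopropyl group, a three-membered carbon ring bonded directly to it. The inner atoms C2 and C8 bear one hydrogen each and are joined by a single bond. As drawn, the double bond between C7 and C2 is trans.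

And the other partner, `[CH2:9]=[C:3](Br)C=O`? Its double bond lies between C3 and C9. C9 is again a methylene end with two hydrogens. C3 bears no hydrogen: it carries a bromine atom and an aldehyde group, whose carbon is bonded directly to C3.

Which atoms pair up? The two methylene ends meet, and C5-C9 forms. The two substituted carbons meet, and C7-C3 forms. In the same step C8-C2 rises to a double bond. C5-C8 drops to a single bond, C2-C7 drops to a single bond, and C9-C3 drops to a single bond.

What is new in `O=C[C@@:3]1(Br)[CH2:9][CH2:5][CH:8]=[CH:2][C@@H:7]1C1CC1`? A six-membered carbon ring, in which C3 bears the bromine and the aldehyde group, and its neighbour C7 bears the cyclopropyl group and one hydrogen.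

The geometries come from B3LYP-D3(BJ)/def2-SVP; the barriers, electronic energies in the gas phase, count from the separated molecules. This step's numbers are for its exo transition state, which lies above the endo one. This step's barrier is 16.8 kcal/mol at B3LYP/def2-SVP and 5.5 kcal/mol at B3LYP-D3(BJ)/def2-SVP: it moves by -11.3 kcal/mol. Of its class 3,831 steps are computed alike: for them that move has a median of -10.5 kcal/mol, and eight of ten lie between -12.3 kcal/mol and -9.0 kcal/mol: this step lies inside that span. The barrier at B3LYP/def2-SVP with the class's median added came within 1.8 kcal/mol of the barrier at B3LYP-D3(BJ)/def2-SVP in eight of ten or more of these steps: allow for as much on a next step of the class. On this step itself 16.8 kcal/mol with the median added gives 6.3 kcal/mol, 0.8 kcal/mol from the 5.5 kcal/mol at B3LYP-D3(BJ)/def2-SVP: within that allowance. This step's barrier is better taken from ωB97M-V/def2-TZVP, which on the same geometries gives 14.3 kcal/mol.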